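What can be read off the drawing alone? The reactant `[H]/N=C(/N)[CH2:2]/[C:9]([OH:5])=[CH:1]/C` is an enol. C9 bears the hydroxyl oxygen O5 and is doubly bonded to C1, which carries a methyl group and one hydrogen. C2 is a methylene carbon attached to C9 on one side and to the amidine carbon on the other. In the product `[H]/N=C(/N)[CH2:2][CH:1](C)/[C-:9]=[O+:5]/[H]` the methylene carbon sits on C1. The bond C2-C1 forms and the bond C2-C9 breaks, so the three carbons make up a ring of three atoms at the transition state. C1 ends up saturated, with its methyl group, while C9 is drawn with a negative formal charge and doubly bonded to an O5 that carries a positive one.

What would a reader without numbers make of this? The forecaster reasoned that the product gives up a carbon-carbon double bond and receives only partial compensation from the carbon-oxygen bond, so that the step should be strongly uphill. It reasoned that the barrier should be at least this energy difference plus the cost of the reverse shift. The amidine and methyl groups were expected to alter this only slightly. From the high-lying product the forecaster inferred that the transition state should look like the product, and thus be late. The forecaster pictured the migrating group sliding across the former double bond, so that the two bonds would change together in a single stage.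

Each of these claims needs a number. Two conventions have to be fixed beforehand: unless something else is named, an energy here is an electronic energy at B3LYP-D3(BJ)/def2-SVP in the gas phase, and a barrier is counted from the minimum at the reactant end of the path. Also, bond orders are Wiberg bond orders in the IAO basis.

Where do the three carbons stand on the way up, and what has been paid there? The calculation gives a point on the climb: 24% into the stretch of the path in which the bonds change, the electronic energy at B3LYP-D3(BJ)/def2-SVP in the gas phase stands at 69.5 kcal/mol above the minimum at the reactant end of the path; C2-C1 is 2.10 Å long (bond order 0.17), C2-C9 is 1.70 Å long (0.80). The thing to look at next is the triangle near the top, where C2 has two partners to be weighed against each other. There, 50% into that stretch the energy stands at 78.9 kcal/mol; C2-C1 is 1.91 Å long (bond order 0.54), C2-C9 is 1.93 Å long (0.42).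

How high is the top itself? The calculation gives a barrier of 79.1 kcal/mol in electronic energy above the minimum at the reactant end of the path at B3LYP-D3(BJ)/def2-SVP in the gas phase. Does a second method move it? On the same geometries the calculation gives a barrier of 76.6 kcal/mol in electronic energy above the minimum at the reactant end of the path at ωB97M-V/def2-TZVP//B3LYP-D3(BJ)/def2-SVP in the gas phase. On the height: the blind forecast of 65.0 kcal/mol for the barrier in electronic energy above the minimum at the reactant end of the path at B3LYP-D3(BJ)/def2-SVP in the gas phase came out 14.1 kcal/mol too low.

Where on the path does the top lie? In the calculation, the transition state comes at 46% of the stretch of the path in which the bonds change. On the position: the blind forecast that the transition state would be late does not hold: judged by how far the bond changes have come, the transition state is central.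

Is there any pause along the way? On the shape of the path: the forecast that the path would run in one stage holds: along the path the bonds change in one stage.

Which of the two bonds at C2 moves when? The calculation locates both midpoints: C2-C9 is half changed at 45% of the stretch of the path in which the bonds change, and C2-C1 is half changed at 47% of that stretch. On the sequence: the blind forecast that the two bonds would change together along the path is left without a verdict here.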